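What does chloroketene do with this methylcyclopropene, and how high is the barrier of that step?

In `O=[C:2]=[CH:9]Cl.C[C:1]1=[CH:8]C1>>C[C@@:1]12C[C@@H:8]1[C:2](=O)[C@H:9]2Cl` the bonds to be made are C9-C1 and C2-C8. Nothing is broken outright: C9-C2 drops to a single bond, and C8-C1 drops to a single bond as well.

Let us take the two partners atom by atom. In the ketene, C2 stands between the oxygen and C9, with a double bond on each side. C9 carries the chlorine and one hydrogen. In the cyclopropene, C1 and C8 are two corners of a three-membered ring, and the double bond C8-C1 lies inside that ring. C1 carries the methyl group, C8 carries one hydrogen, and the third corner is a methylene carbon.

Now walk around what the new bonds make. C1 is joined to C8, C8 to C2, C2 to C9 and C9 to C1, so a four-membered ring closes. Each partner brings two atoms to that ring: C2 and C9 from the ketene, C1 and C8 from the cyclopropene. The drawing also fixes the pairing: C2 meets the hydrogen-bearing C8, and C9 meets the methyl-bearing C1. The three-membered ring stays in the product and shares the bond between C1 and C8 with the new ring, so the two rings are fused.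

Look at each atom in the product as drawn. C1 now has four carbon neighbours: the methyl carbon, the methylene carbon, C8 and C9. C8 has the methylene carbon, C1, C2 and its hydrogen. C2 is a ketone carbon, with its double bond to the oxygen intact and single bonds to C8 and C9. C9 has the chlorine, its hydrogen, C2 and C1. C1, C8 and C9 are the three stereocentres drawn in the product.

No structure was relaxed in a solvent: each number there rests on single points at the gas-phase geometries and is set against the gas phase; energies are electronic, at B3LYP-D3(BJ)/def2-SVP, the barrier counted from the complex of the two partners; 0.5 kcal/mol or less counts as about the same.

For this step the calculation gives a barrier of 10.8 kcal/mol in the gas phase.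

In the conductor-like model acetonitrile lowers the barrier by 4.4 kcal/mol and toluene lowers it by 2.2 kcal/mol.

In SMD acetonitrile lowers the barrier by 4.5 kcal/mol and toluene lowers it by 2.2 kcal/mol.

The conductor-like model and SMD lie within 0.5 kcal/mol of each other in the barrier, for each solvent.

By charge is meant the IAO charge.

The labelled atoms are, as drawn, C1 and C8 of the cyclopropene and C2 and C9 of the ketene, and at them C9-C1 and C2-C8 form and C9-C2 and C8-C1 drop to single bonds.

The labelled atoms bear about as much charge, whatever its sign, at the transition state as at the reactant end of the path.

Take 100 steps computed alike whose labelled atoms bear about as much charge, signs aside, at the transition state: acetonitrile in the conductor-like model lowers the barrier in 51 of them, leaves it about the same in 33 and raises it in 16; this step is among the 51 with the lower barrier; in SMD acetonitrile lowers this step's barrier.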